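`c1cc[cH:9][c:10]([c:1]1[O:8]CC)-[c:5]1[c:6](c([nH]c([cH:4]1)-c1cscc1)=O)[C:2]#N`

A benzene ring and a pyridone ring are joined by a single bond between C10 and C5, and a thiophene ring hangs from the pyridone ring at the carbon between C4 and the ring nitrogen: `c1cc[cH:9][c:10]([c:1]1[O:8]CC)-[c:5]1[c:6](c([nH]c([cH:4]1)-c1cscc1)=O)[C:2]#N`. What happens here is a rotation about the bond linking two aromatic rings, by way of the flat form. The carbonyl group sits on the pyridone ring between C6 and the ring nitrogen, and the thiophene ring stands beyond C4, which places both away from the bond that turns. Around C10-C5, C6 bears a cyano group, C4 bears a hydrogen, C1 bears an ether oxygen and C9 bears a hydrogen. O8 carries an ethyl group, and C2 is the carbon of the nitrile, H4 and H9 being the atoms that face the neighbouring ring. The neural network potential OrbMol v2 yielded both energies and geometries. The drawing leaves several matters open. Which edge of the benzene ring travels past which edge of the pyridone ring? How far from the shared plane do the rings rest at each end of the path? Does the bond between the rings stretch during the passage, and does the angle at C10 open? Which atoms come nearest as the edges go by? How much energy does the passage cost, and do the end forms differ in energy? The path has three points to read, and the geometry comes first. At the transition state C1 faces C4 and C9 faces C6. A second flat form, C1 beside C6, was left out. The dihedral angle C1-C10-C5-C6 measures -179° at the saddle. The twist about C10-C5 moves from about 55° through 0° in the transition state to about 55°. C10-C5 goes from 1.48 Å in the form it leaves to 1.50 Å at the saddle and to 1.48 Å in the form it reaches. The angle C9-C10-C5 runs from 121° through 120° in the transition state to 120°. The contacts across the ring edges come next. Where C1 passes C4, the nearest approach is O8···H4 at 1.93 Å. At the transition state, where C9 meets C6, H9···C2 is down to 2.06 Å. The energies complete the account. The scale is gas-phase electronic energy, from the first minimum. The path crosses a saddle point 10.2 kcal/mol above the start. One starting conformer lies behind the barrier. End minus start is 0.1 kcal/mol, too little to call one the lower. The potential approximates ωB97M-V with def2-TZVPD.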